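All four paths start from the same two molecules, the dipole `COC(=O)[N-:8][N+:7](C)=[CH2:6]` and the alkene `C/[CH:4]=[CH:9]/[N+](=O)[O-]`. In the dipole, C6 is the methylene end, N7 is the middle atom with its methyl group and positive charge, and N8 carries the negative charge and the methyl ester group. In the alkene, C4 bears a methyl group and C9 bears the nitro group. The product in each case is a five-membered ring with two nitrogens next to each other. In each path C6-N7 drops to a single bond, and the alkene bond between C4 and C9 drops to a single bond as well.

The paths part over which end of the dipole goes to which alkene carbon. One pairing runs `COC(=O)[N-:8][N+:7](C)=[CH2:6].C/[CH:4]=[CH:9]/[N+](=O)[O-]>>COC(=O)[N:8]1[N:7](C)[CH2:6][C@@H:9]([N+](=O)[O-])[C@@H:4]1C`. Here C6-C9 forms and N8-C4 forms, and the nitro-bearing carbon ends up bonded to carbon. The other pairing runs `COC(=O)[N-:8][N+:7](C)=[CH2:6].C/[CH:4]=[CH:9]/[N+](=O)[O-]>>COC(=O)[N:8]1[N:7](C)[CH2:6][C@@H:4](C)[C@@H:9]1[N+](=O)[O-]`. Here C6-C4 forms and N8-C9 forms, and the nitro-bearing carbon ends up bonded to nitrogen. Each pairing comes in two shapes, exo and endo, with the same bonds and the same drawn product. As a chemist planning this reaction, I want two things settled. Which pairing has the lower barrier? Within a pairing, what does the shape change?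

By bond order is meant the Wiberg bond order in the IAO basis, by charge the IAO charge, at B3LYP-D3(BJ)/def2-SVP. How far has each new bond come at the transition state? Starting with the pairing at carbon, the optimised structure has lengths of 2.42 Å for C6-C9 and 2.10 Å for N8-C4 at the transition state of the exo nitro-bearing carbon at carbon path, and the other shape has lengths of 2.37 Å for C6-C9 and 2.08 Å for N8-C4 at the transition state of the endo nitro-bearing carbon at carbon path. For the pairing at nitrogen, the computed structures have lengths of 2.14 Å for C6-C4 and 2.28 Å for N8-C9 at the transition state of the exo nitro-bearing carbon at nitrogen path, and lengths of 2.12 Å for C6-C4 and 2.32 Å for N8-C9 at the transition state of the endo nitro-bearing carbon at nitrogen path.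

Where does the charge sit on the two alkene carbons at these points? The calculation places -0.19 e on C9 at the transition state of the exo nitro-bearing carbon at carbon path, with -0.03 e on C4. The endo shape of that pairing carries -0.18 e on C9 at the transition state of the endo nitro-bearing carbon at carbon path, with -0.03 e on C4. Turning to the pairing at nitrogen, the exo shape carries -0.14 e on C4 at the transition state of the exo nitro-bearing carbon at nitrogen path, with -0.08 e on C9. Its endo shape carries -0.13 e on C4 at the transition state of the endo nitro-bearing carbon at nitrogen path, with -0.08 e on C9.

Now the energies. The level is ωB97M-V/def2-TZVP//B3LYP-D3(BJ)/def2-SVP in the gas phase, the energies are given in electronic energy and a barrier is counted from the separated molecules, unless something else is named. How high is each barrier? Set side by side, in rising order of the barrier in electronic energy above the separated molecules at ωB97M-V/def2-TZVP//B3LYP-D3(BJ)/def2-SVP in the gas phase: the endo nitro-bearing carbon at carbon path, -2.8 kcal/mol; the exo nitro-bearing carbon at carbon path, 0.6 kcal/mol; the endo nitro-bearing carbon at nitrogen path, 4.0 kcal/mol, and the exo nitro-bearing carbon at nitrogen path, 4.6 kcal/mol, about the same.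

On the choice of shape at carbon, the endo nitro-bearing carbon at carbon path is favoured over the exo nitro-bearing carbon at carbon path, of the paths computed. In figures, the barrier in electronic energy above the separated molecules at ωB97M-V/def2-TZVP//B3LYP-D3(BJ)/def2-SVP in the gas phase of the exo nitro-bearing carbon at carbon path lies 3.4 kcal/mol above that of the endo nitro-bearing carbon at carbon path. Across the two pairings, the barrier in electronic energy above the separated molecules at ωB97M-V/def2-TZVP//B3LYP-D3(BJ)/def2-SVP in the gas phase of the endo nitro-bearing carbon at carbon path lies 6.8 kcal/mol below that of the endo nitro-bearing carbon at nitrogen path. For the remaining pair of paths, the barrier in electronic energy above the separated molecules at ωB97M-V/def2-TZVP//B3LYP-D3(BJ)/def2-SVP in the gas phase of the endo nitro-bearing carbon at carbon path lies 7.4 kcal/mol below that of the exo nitro-bearing carbon at nitrogen path.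

Back to the bonds in the pairing at nitrogen: which new bond has come further? C6-C4 is further along than N8-C9 at the transition state of the exo nitro-bearing carbon at nitrogen path, and at the transition state of the endo nitro-bearing carbon at nitrogen path, C6-C4 is further along than N8-C9. Where along the way does the saddle point stand? The transition state is early in all four paths.

That leaves the product side. Each path ends at its ring, and in the calculation, in rising order of the reaction energy in electronic energy between the separate, relaxed molecules of the two sides at ωB97M-V/def2-TZVP//B3LYP-D3(BJ)/def2-SVP in the gas phase: the endo nitro-bearing carbon at nitrogen path, -54.2 kcal/mol, and the exo nitro-bearing carbon at nitrogen path, -54.2 kcal/mol, about the same; the endo nitro-bearing carbon at carbon path, -52.2 kcal/mol, and the exo nitro-bearing carbon at carbon path, -52.2 kcal/mol, about the same. Does the reaction energy go along with the barrier here?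

Among the four paths, in every pair that differs in both, the lower barrier in electronic energy above the separated molecules at ωB97M-V/def2-TZVP//B3LYP-D3(BJ)/def2-SVP in the gas phase goes with the higher reaction energy between the separate, relaxed molecules of the two sides; in one further pair the barrier differs though the reaction energy does not.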